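Three bonds to settle in `Fc1cc(F)cc(C[C:5]#[CH:9])c1.C[BH:8]C>>C[B:8](C)/[CH:9]=[CH:5]/Cc1cc(F)cc(F)c1`. C9-B8 forms. C5-H8 forms. B8-H8 breaks. I go through the atoms one by one and write down what each holds on each side. On the left, `[CH:9]#[C:5]Cc1cc(F)cc(F)c1` carries a carbon-carbon triple bond. C9 is the terminal carbon of it and keeps its own hydrogen. C5 is the inner carbon, and one methylene group joins it to the ring with the two fluorines. The other partner, `C[BH:8]C`, has B8 with two methyl groups and the hydrogen H8. On the right, C9 holds B8, C5 holds the former H8, and C9-C5 is drawn as a double bond. So H8 leaves B8 and ends on C5, while B8 ends on C9. Both methyl groups stay on B8, and the ring stays as drawn. That is my bookkeeping, and I commit to it.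

As drawn, from left to right, this step is a hydroboration of an alkyne by a free monomeric borane, boron and hydrogen adding to one side over four centres.

Now I walk the path from the reactant end, and I want numbers at each stop. For this walk, energies are given in electronic energy at B3LYP-D3(BJ)/def2-SVP in the gas phase and a barrier is counted from the complex of the two partners, unless something else is named. Also, by bond order is meant the Wiberg bond order in the IAO basis.

I look at C9-B8, C5-H8 and B8-H8 here. At 25% of the stretch of the path in which the bonds change, the electronic energy at B3LYP-D3(BJ)/def2-SVP in the gas phase is 5.1 kcal/mol above the complex of the two partners, with C9-B8 at 1.87 Å (bond order 0.44), C5-H8 at 2.06 Å (0.05), B8-H8 at 1.23 Å (0.85).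

Where does the transition state lie? The transition state lies at 33% of the stretch of the path in which the bonds change.

How high does it stand? The climb comes out as a barrier of 5.6 kcal/mol at B3LYP-D3(BJ)/def2-SVP in the gas phase, in electronic energy, above the complex of the two partners. Beside it stands a barrier of 6.4 kcal/mol at ωB97M-V/def2-TZVP//B3LYP-D3(BJ)/def2-SVP in the gas phase, in electronic energy, above the complex of the two partners.

How far have the three bonds come there, by bond order? The three forming and breaking bonds have made 27% of their change in bond order at the transition state, on average: by that measure (under 40% early, over 60% late) it is early; where it lies on the way, in per cent of the stretch, is another measure.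

Which of the two new bonds has come further at the transition state? C9-B8 is further along than C5-H8 at the transition state.

And how does C9-B8 stand against the breaking B8-H8 at that point? At the transition state, B8-H8 is less advanced than C9-B8.

Do C9-B8 and C5-H8 form together or one after the other? Along the path C5-H8 lags behind C9-B8.

Where on the stretch does each of these two new bonds reach the midpoint of its change? C9-B8 has made half of its change by 33% of the stretch of the path in which the bonds change, and C5-H8 has made half of its change by 49% of that stretch.

And B8-H8, the bond that breaks? B8-H8 has made half of its change by 47% of that stretch.

The path runs in one stage.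

I turn to H8 and its two bonds, C5-H8 and B8-H8, and I keep C9-B8 in view. At 76% of the stretch of the path in which the bonds change, the electronic energy at B3LYP-D3(BJ)/def2-SVP in the gas phase is 21.2 kcal/mol below the complex of the two partners, with C9-B8 at 1.58 Å (bond order 0.93), C5-H8 at 1.13 Å (0.81), B8-H8 at 1.79 Å (0.11).

The path goes on beyond the point at 76% of that stretch: the energy there is still 28.3 kcal/mol above the minimum at the product end of the path. The step comes with a -49.5 kcal/mol reaction energy at B3LYP-D3(BJ)/def2-SVP in the gas phase, in electronic energy, between the minima at the two ends of the path.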